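`CC(C)C[C:8](=[CH2:1])[CH2:4][Se@:5](C)=[O:9]`

The ring of reacting atoms at the saddle point has five members, C1, C8, C4, Se5 and O9, and this is the step they belong to: `CC(C)C[C:8](=[CH2:1])[CH2:4][Se@:5](C)=[O:9]>>CC(C)C[C:8]([CH2:1][O:9][Se:5]C)=[CH2:4]`. As drawn, from left to right, this step is a [2,3]-sigmatropic rearrangement of an allylic sulfoxide or selenoxide (the Mislow-Evans type).

On the left stands one open-chain molecule, a selenoxide. Se5 carries three groups as drawn: a methyl group, the oxygen O9 on a double bond, and the methylene carbon C4. C4 is joined to C8, and C8 is joined by a double bond to the methylene end C1. The three carbons C1, C8 and C4 make up the allyl unit, and selenium sits at its C4 end. On the right stands one open-chain molecule again, built from the same atoms. O9 now sits between C1 and Se5, and selenium holds the methyl group and O9 and nothing else. The allyl unit has swapped ends: its double bond now lies between C8 and C4, and oxygen is attached at C1.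

Now the bonds, read across the arrow. C1-O9 is the new bond. C4-Se5 breaks. C8-C4 rises to a double bond. C1-C8 drops to a single bond. Se5-O9 drops to a single bond. One bond forms, one breaks, and three change order, all among the same five atoms.

Next, the groups on those atoms. C8 carries an isobutyl group, joined through its methylene carbon, on both sides of the arrow, and C8 has no hydrogen. The isobutyl group ends in two methyl groups, and its atoms take no part in the bond changes. C1 and C4 are unsubstituted methylene carbons, each with two hydrogens on both sides of the arrow, and no hydrogen moves. Se5 carries the methyl group and keeps it. O9 carries no group of its own. The reactant is drawn with a defined configuration at Se5, and the product has no stereo mark there. No atom carries a formal charge on either side as drawn.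

Energies are electronic, at B3LYP-D3(BJ)/def2-SVP in the gas phase, counted from the minimum at the reactant end of the path; how far a bond has come means the share made of its change in Wiberg bond order between the path's two ends. This step's barrier is 9.4 kcal/mol and its reaction energy -20.0 kcal/mol. At the saddle point C1-O9 measures 2.14 Å (bond order 0.32) and C4-Se5 measures 2.51 Å (bond order 0.41). The 43 steps of its class, computed alike, have a median of 45% for how far the two forming and breaking bonds have come at the saddle point, and eight of ten lie between 39% and 48%; here it is 40% on the mean: this step lies at the lower edge of that span, within a point of its end. Halved at the median of their reaction energies, -10.6 kcal/mol, these steps show a median of 42% at the saddle points of the more downhill half and of 47% in the other half: in this class the bonds have come less far at the saddle points of the more downhill steps; this step is of the more downhill half. Its class beside two others computed alike, in the order of their median reaction energies; each gives that median and the median of how far the bonds have come at the saddle points: 74 steps of the kind an oxidation of a sulfide or thiophene at sulfur by a peracid: -41.7 kcal/mol, 26%; this step's own class, 43 steps: -10.6 kcal/mol, 45%; 382 steps of the kind a cheletropic loss of carbon monoxide from a cyclic ketone to a diene: +28.9 kcal/mol, 58%. Within 6 points of the median of this step's class: there lie eight of ten or more of its steps, and so much a next step of the class has to allow for; less far the more downhill that next step is. This step's barrier is better taken from ωB97M-V/def2-TZVP, which on the same geometries gives 17.8 kcal/mol. At ωB97M-V/def2-TZVP the median reaction energy for this step's class would be about -2 kcal/mol in place of -10.6 kcal/mol. At ωB97M-V/def2-TZVP the median reaction energy for the oxidation of a sulfide or thiophene at sulfur by a peracid would be about -52 kcal/mol in place of -41.7 kcal/mol.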